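`C[C:4](C)=[N:2]/[CH:6]=[CH:7]\N>>C[C:4]1(C)[N:2]=[CH:6][CH:7]1N` is the first reaction and `Nc1cc([NH2:10])[nH:3]c1>>Nc1c[c-]([NH3+:10])[n:3]c1` is the second reaction. Each arrow runs from one neutral molecule to one molecule made of the same atoms, and I read them the way I read any scheme a colleague hands me: find the atoms that carry labels, see what they are joined to at each end, then ask what has moved.

Start with the first reaction. What goes in is an open chain with no ring anywhere. C4 carries two methyl groups and a double bond to N2. N2 has a single bond to C6. C6 has a double bond to C7, and C7 carries an amino group. Each of C6 and C7 also holds one hydrogen. Read along the chain, that gives four atoms in a row, C4, N2, C6 and C7, joined double, single, double.

Two carbons sit at the ends of that row, C4 with its methyl groups and C7 with its amino group, and the reaction joins them. C4-C7 forms. The two ends of the row become neighbours and a ring of four atoms closes, made up of C4, N2, C6 and C7. The double bonds shift along the row to make room. C6-C7 drops to a single bond. C4-N2 drops to a single bond. C6-N2 rises to a double bond. So the row that started with two double bonds ends with one, and that one lies inside the ring, between N2 and C6.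

At the end C4 holds four single bonds: two to its methyl groups, one to N2 and one to C7. C7 holds its amino group, its hydrogen, C4 and C6, also through four single bonds. Both methyl groups and the amino group come through unchanged, and every hydrogen stays on the atom that held it at the start. Counting off the drawing gives ten bonds to hydrogen on each side of the arrow: six in the methyl groups, two in the amino group, one on C6 and one on C7. All four bonds that change join carbon or nitrogen atoms.

All barriers here stand at ωB97M-V/def2-TZVP on geometries from B3LYP-D3(BJ)/def2-SVP in the gas phase; each barrier is counted from the minimum at the reactant end of the path. Temperature 298.15 K; zero-point and thermal terms from a frequency calculation at B3LYP-D3(BJ)/def2-SVP. In the calculation the open chain sits at the start of the path and the ring of four atoms at its end. For the first reaction, in kcal/mol: 53.4 in electronic energy, 52.3 with zero-point energy, 51.7 as an enthalpy, 53.2 as a free energy (harmonic, 1 atm), 53.1 as a free energy (low modes after Grimme, 1 M).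

The second reaction starts from a ring that is already closed, and the ring stays closed. What goes in is a five-membered ring of four carbons and one nitrogen, a pyrrole, with N3 as the ring nitrogen and H3 sitting on it. Two of the ring carbons carry amino groups. One of those groups, the one with N10, stands on the carbon right next to N3. Between the two carbons that bear amino groups lies one ring carbon with a hydrogen on it, and the remaining ring carbon, also with a hydrogen, closes the ring back to N3.

The change is a single move of one hydrogen. N3-H3 breaks. N10-H3 forms. H3 leaves the ring nitrogen and lands on the amino nitrogen beside it, across the carbon that joins the two. Every link between heavy atoms drawn in the reactant is still there in the product.

At the end N10 carries three hydrogens and a formal positive charge, and the ring carbon that holds N10 carries a formal negative charge. N3 ends bare of hydrogen, bonded to its two ring neighbours. The molecule as a whole stays neutral, with the two charges on neighbouring atoms. The other amino group and the two hydrogens on ring carbons come through untouched. Counting off the drawing gives seven bonds to hydrogen in the reactant: four in the amino groups, two on ring carbons and N3-H3. The product also has seven, with H3 now at N10.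

At the start of the path stands the pyrrole with H3 on N3; at its end stands the charged product. From electronic energy to free energy, the second reaction's barrier in kcal/mol reads 53.0 (electronic energy), 50.2 (zero-point energy added), 49.7 (enthalpy), 51.9 (free energy, harmonic, 1 atm), 51.0 (free energy, low modes after Grimme, 1 M).

Set the ring closure of the first reaction beside the hydrogen shift of the second, and in the second reaction a hydrogen is among the atoms whose bonds form or break, in the first reaction none is; both start from one molecule and end as one; the two are paired because their electronic barriers lie within 5.0 kcal/mol, their heavy atoms within three, they share no molecule and are not of one class.

Look at the two drawings again. Both are molecules of seven heavy atoms, five carbons and two nitrogens in the first reaction, four carbons and three nitrogens in the second. Both carry amino groups, one in the first reaction and two in the second. From there they part. The first reaction turns an open chain into a ring; the second keeps the ring it began with. The first reaction rebuilds the links between heavy atoms and leaves every hydrogen in place; the second leaves those links alone and moves one hydrogen. In the first reaction a ring closes between two carbons and double bonds move along the row; in the second the bond that forms and the bond that breaks both run to the same hydrogen, from two nitrogens. The first product carries no formal charges, and neither does its reactant; the second product carries a plus and a minus on neighbouring atoms, and its reactant carries none. Counted atom by atom, each product holds exactly the atoms of its reactant.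

Moving the standard state from 1 atm to 1 M leaves both free-energy barriers as they are: in each reaction one species goes in and one saddle point comes out. Apart from the standard state, the last step moves the first reaction's barrier by -0.1 and the second's by -0.9 kcal/mol: the low modes' treatment after Grimme.

The two barriers, within 1.0 kcal/mol of each other in electronic energy, lie 2.1 kcal/mol apart in free energy (low modes after Grimme, 1 M), the first reaction's the higher. Zero-point energy changes the first reaction's barrier less the second's by +1.7, the step to enthalpy by -0.1, the step to free energy by -0.7 and the last step by +0.8 kcal/mol: +1.7 kcal/mol in all, from +0.4 kcal/mol in electronic energy to +2.1 kcal/mol in free energy (low modes after Grimme, 1 M); a plus raises the first reaction's barrier against the second's. No other step moves the gap as far as zero-point energy does; in 74 of every 100 pairs of this kind (a hydrogen at the changing bonds in one reaction alone; both from one molecule to one) drawn as this one is, computed alike, in which one step leads at all, the same step leads; the parts of zero-point energy and of the step to free energy have opposite signs. Zero-point energy shifts the second reaction's barrier by -2.8 and the first reaction's by -1.1 kcal/mol; 1.7 kcal/mol lies between the two steps, and the lower one is the second reaction's.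

N3-H3 sits on the second reaction's five-membered ring, joining the ring nitrogen to the hydrogen that moves across to N10. Counted off the drawings of both reactions, the first reaction has ten modes above 2,500 cm-1 in the reactant and ten at the saddle point; the second has seven and six; in both the first count equals the number of bonds to hydrogen atoms; N3-H3, the one bond to hydrogen that breaks in the second reaction, stands beside one such mode that is missing at its saddle point; the first reaction has no bond to hydrogen that breaks and keeps every such mode. Sorted into stretches of the bonds to hydrogen and everything else, of the two zero-point steps the modes above 2,500 cm-1 give -0.8 in the first reaction and -5.5 kcal/mol in the second, 4.7 kcal/mol apart, the lower in the second reaction; all other modes together give -0.3 in the first and +2.7 kcal/mol in the second. Our pair has its moving hydrogen in the second reaction alone, and the zero-point step is the lower where a hydrogen is among the atoms whose bonds form or break, as in 79 of 100 pairs of this kind; here every pair of the kind is counted, whichever step leads, and only the two zero-point steps are compared. Stretches of bonds to hydrogen make up the modes above 2,500 cm-1; the second reaction's saddle point has one such stretch fewer than the reactant, that of the bond to hydrogen that breaks, and that stretch's zero-point energy comes off the barrier; all other modes together take back 3.0 kcal/mol of the 4.7 kcal/mol that the modes above 2,500 cm-1 put between the two zero-point steps.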